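`O=c1o[cH:4][cH:8][c:5](C(F)(F)F)[cH:9]1.[CH:6]#[CH:1]`

If I change the group on the alkyne in this pyrone cycloaddition, how high does the barrier come out for each group, and which other quantity changes along with it?

Let us take it patiently. The one position that varies is the group on C1 of the alkyne, and four groups are tried there: hydrogen, trifluoromethyl, methoxy and methylthio. Everything else stays as it is. Here is the hydrogen member with its labels: `O=c1o[cH:4][cH:8][c:5](C(F)(F)F)[cH:9]1.[CH:6]#[CH:1]>>O=C1O[C@@H:4]2[CH:8]=[C:5](C(F)(F)F)[C@H:9]1[CH:6]=[CH:1]2`. The pyrone `O=c1cc(C(F)(F)F)cco1` meets the alkyne `C#C`, and all four members start from that same pyrone.

Read the pyrone atom by atom. C4 is the ring carbon joined to the ring oxygen, and C9 is the ring carbon joined to the carbonyl carbon. C8 stands next to C4, and C5, which carries a trifluoromethyl group of its own, stands between C8 and C9. Two bonds form in every member: C9-C6 and C4-C1. In the drawn product a new ring runs through C4, C8, C5, C9, C6 and C1, and the ring oxygen and the carbonyl carbon now form a bridge between C4 and C9. C5-C8 rises to a double bond, while C4-C8 and C5-C9 drop to single bonds. C6-C1 is drawn as a triple bond in the alkyne and as a double bond in the product.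

Now the partners that differ: `[CH:6]#[C:1]C(F)(F)F`, `[CH:6]#[C:1]OC` and `[CH:6]#[C:1]SC`. In each of them the group stands on C1, and C6 carries a hydrogen. The varied group therefore sits directly on a reacting atom, the one that bonds to C4, next to the ring oxygen of the pyrone. In the product it stays on the new double bond, as the methoxy case shows: `COC1=C[C@@H]2C(=O)O[C@H]1C=C2C(F)(F)F`.

We can sort the groups by the atom that touches C1. Methoxy and methylthio belong side by side: each reaches C1 through an atom with two bonds, oxygen in one and sulfur in the other, and that atom carries a methyl group. Trifluoromethyl reaches C1 through a carbon that carries three fluorines. Hydrogen stands by itself.

That leaves four open questions. How high is each barrier? Does the reaction energy change with it? How far have the two new bonds come at the transition state? And what do the charges on the alkyne carbons do?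

What follows is electronic energy at ωB97M-V/def2-TZVP on geometries from B3LYP-D3(BJ)/def2-SVP in the gas phase wherever nothing else is named, with each barrier counted from the separated molecules. Begin with the pair that has the plainest contrast on C1: the barrier in electronic energy above the separated molecules at ωB97M-V/def2-TZVP//B3LYP-D3(BJ)/def2-SVP in the gas phase for the trifluoromethyl member, 18.6 kcal/mol, is lower than that for the hydrogen member, 21.8 kcal/mol. The methoxy group comes with a 20.4 kcal/mol barrier in electronic energy above the separated molecules at ωB97M-V/def2-TZVP//B3LYP-D3(BJ)/def2-SVP in the gas phase for the methoxy member. The sulfur partner has a 19.4 kcal/mol barrier in electronic energy above the separated molecules at ωB97M-V/def2-TZVP//B3LYP-D3(BJ)/def2-SVP in the gas phase for the methylthio member. The series as a whole spans a range of 3.2 kcal/mol between the lowest and the highest value of the barrier in electronic energy above the separated molecules at ωB97M-V/def2-TZVP//B3LYP-D3(BJ)/def2-SVP in the gas phase in the series.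

Does the reaction energy change along with the barrier? In rising order of the reaction energy in electronic energy between the separate, relaxed molecules of the two sides at ωB97M-V/def2-TZVP//B3LYP-D3(BJ)/def2-SVP in the gas phase: the methoxy member, -51.7 kcal/mol; the trifluoromethyl member, -47.1 kcal/mol; the methylthio member, -43.6 kcal/mol; the hydrogen member, -41.7 kcal/mol.

Now to the new bonds. Charges are IAO charges and bond orders are Wiberg bond orders in the IAO basis, at B3LYP-D3(BJ)/def2-SVP. Where on the path does the saddle point stand? The calculation has it that the transition state is early in all four members. How far has each new bond come? C9-C6 stands at 32% of its change in bond order at the transition state of the hydrogen member, and C4-C1 stands at 34% of its change in bond order. Put side by side, at the transition state of the hydrogen member, C4-C1 and C9-C6 are about equally far along.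

What of the trifluoromethyl group on C1? C9-C6 stands at 32% of its change in bond order at the transition state of the trifluoromethyl member, and C4-C1 stands at 31% of its change in bond order. Here, at the transition state of the trifluoromethyl member, C9-C6 and C4-C1 are about equally far along.

And with a methoxy group on C1? C9-C6 stands at 30% of its change in bond order at the transition state of the methoxy member, and C4-C1 stands at 32% of its change in bond order. Once again, C4-C1 and C9-C6 are about equally far along at the transition state of the methoxy member.

And with the methylthio group? C9-C6 stands at 35% of its change in bond order at the transition state of the methylthio member, and C4-C1 stands at 30% of its change in bond order.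

The charges remain, and here the members are the contrast. On the pyrone side, the two carbons that take the new bonds appear as C9 with a charge of -0.18 e at the transition state of the hydrogen member and C4 with a charge of 0.10 e. The optimised saddle point with the trifluoromethyl partner has C9 with a charge of -0.18 e at the transition state of the trifluoromethyl member and C4 with a charge of 0.11 e. With the methoxy partner we meet C9 with a charge of -0.17 e at the transition state of the methoxy member and C4 with a charge of 0.10 e. With the methylthio partner there are C9 with a charge of -0.17 e at the transition state of the methylthio member and C4 with a charge of 0.11 e.

Turn now to the alkyne side, and take C6, the carbon that carries a hydrogen in every member and bonds to C9. In rising order of the charge on C6 at the transition state: the methoxy member, -0.30 e; the methylthio member, -0.23 e; the hydrogen member, -0.17 e; the trifluoromethyl member, -0.14 e. Does the barrier go along with the charge on C6?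

Among the four members, in two of the four pairs that differ in both, the lower barrier in electronic energy above the separated molecules at ωB97M-V/def2-TZVP//B3LYP-D3(BJ)/def2-SVP in the gas phase goes with the more negative charge on C6 at the transition state, in the other two with the less negative: the two do not go one way together.

Now C1, the carbon that carries the varied group and bonds to C4. In rising order of the charge on C1 at the transition state: the hydrogen member, -0.20 e, and the methylthio member, -0.20 e, about the same; the trifluoromethyl member, -0.11 e; the methoxy member, 0.14 e. Does the barrier go along with the charge on C1?

Among the four members, in two of the three pairs that differ in both, the lower barrier in electronic energy above the separated molecules at ωB97M-V/def2-TZVP//B3LYP-D3(BJ)/def2-SVP in the gas phase goes with the more positive charge on C1 at the transition state, in the other one with the more negative: the two do not go one way together; in one further pair the barrier differs though that charge does not.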